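When a cyano group walks from an acyl carbon to the central carbon of a neighbouring cumulene, on which side of the new imine does it come to rest relative to the hydrogen on nitrogen?

The starting structure is `C[C:7](=[C:3]=[NH:2])[C:4](=[O:6])[C:9]#N`. C7 carries a methyl group and two unsaturated arms. One arm is the cumulated unit in which C7 is doubly bonded to C3 and C3 is doubly bonded to N2, which bears a hydrogen. The other arm is the acyl cyanide: C4 is doubly bonded to O6 and singly bonded to the cyano carbon C9. C3 and C9 are each one atom away from the C7 and C4 pair, so C3, C7, C4 and C9 can close a ring of four atoms at a saddle point, with the cyano group bridging its two ends.

The bond changes can be read from the drawn structures. C9-C3 forms. C4-C9 breaks. C4-C7 rises to a double bond, which turns the acyl carbon into the centre of a ketene. C7-C3 drops to a single bond. The cumulated unit on C3 becomes an imine that carries the cyano group, and the carbonyl unit on C4 becomes cumulated in its turn. The reaction is thus a shift of the cyano group across the C7 bridge in a single step.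

The fork lies in the geometry of the imine and in nothing else that is drawn. Path 1 leads to `[H]/[N:2]=[C:3](/[C:9]#N)[C:7](C)=[C:4]=[O:6]` and path 2 leads to `[H]/[N:2]=[C:3](\[C:9]#N)[C:7](C)=[C:4]=[O:6]`. These two products differ only in the placement of the hydrogen on N2 relative to the cyano group on C3. The list of changing bonds is the same for both. Three questions are open. How far apart are the migrating carbon and its two partners at each saddle point? How high does each saddle point lie above the common starting structure? Which product lies at which energy?

The geometry comes before the energies. A word on definitions is needed here: bond orders are Wiberg bond orders in the IAO basis, at B3LYP-D3(BJ)/def2-SVP. In both saddle points four of the six labelled atoms form the ring, and a changing bond lies outside it. For the migrating carbon on path 1, C9-C3 at the transition state of path 1, 1.82 Å, and C4-C9, 1.80 Å, are about the same. On path 2, C9-C3 at the transition state of path 2, 1.85 Å, is longer than C4-C9, 1.80 Å. Set side by side, the two paths are about the same in the C9-C3 distance, the C4-C9 distance, the share of its change in bond order that C9-C3 has made and the share of its change in bond order that C4-C9 has made, all at the transition state. As for the place of the saddle point along the way, the transition state is central in both paths.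

The energies need a convention: the level is ωB97M-V/def2-TZVP//B3LYP-D3(BJ)/def2-SVP in the gas phase and the energies are given in electronic energy, unless something else is named; a barrier is counted from the minimum at the reactant end of the path. The two product minima are taken next, and the computed values show that the reaction energy in electronic energy between the minima at the two ends of the path at ωB97M-V/def2-TZVP//B3LYP-D3(BJ)/def2-SVP in the gas phase on path 1, -3.5 kcal/mol, is higher than that on path 2, -5.2 kcal/mol. The barriers come next. Path 1 has a 44.0 kcal/mol barrier in electronic energy above the minimum at the reactant end of the path at B3LYP-D3(BJ)/def2-SVP in the gas phase on path 1. Path 2 has a 37.6 kcal/mol barrier in electronic energy above the minimum at the reactant end of the path at B3LYP-D3(BJ)/def2-SVP in the gas phase on path 2. As for the gap between the two paths, from path 1 to path 2 the barrier in electronic energy above the minimum at the reactant end of the path at ωB97M-V/def2-TZVP//B3LYP-D3(BJ)/def2-SVP in the gas phase goes down by 6.7 kcal/mol, from 48.4 kcal/mol to 41.7 kcal/mol. The verdict of the calculation on the fork is that path 2 is favoured over path 1, of the paths computed.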